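`Fc1ccccc1-c1cc[n:1]cc1.C[C:5](=[O:9])[O:8][OH:7]`

N1-O7, H7-O9, O7-H7 and O7-O8 are the bonds to be made and broken in `Fc1ccccc1-c1cc[n:1]cc1.C[C:5](=[O:9])[O:8][OH:7]>>Fc1ccccc1-c1cc[n+:1]([O-:7])cc1.C[C:5]([OH:9])=[O:8]`. As drawn, from left to right, this step is an oxidation of a pyridine at nitrogen to its N-oxide by a peracid.

What does each molecule bring to these bonds? One is a pyridine: a six-membered ring with N1 as its one nitrogen. The ring carbon opposite N1 bears a phenyl ring, and that phenyl ring carries fluorine on the carbon next to the link between the rings. N1 is bonded to two ring carbons, each of which bears a hydrogen, and N1 has no formal charge. The other is the peracid: C5 bears a methyl group, is double-bonded to O9 and single-bonded to O8. O8 is joined to O7, and O7 is capped by H7.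

Which atoms part company? O7-O8 breaks and O7-H7 breaks, which takes O7 away from both of its neighbours in the peracid.

Where do O7 and H7 end up? N1-O7 forms, and the new N-oxide has a formal plus charge on N1 and a formal minus charge on O7. H7-O9 forms, which makes O9 a hydroxyl oxygen.

What becomes of C5? O8-C5 rises to a double bond and C5-O9 drops to a single bond, and the peracid has become a carboxylic acid.

The geometries come from B3LYP-D3(BJ)/def2-SVP; the barriers, electronic energies in the gas phase, count from the separated molecules. 26.2 kcal/mol at M06-2X/def2-TZVP, 22.6 kcal/mol at ωB97M-V/def2-TZVP: this step's barrier moves by -3.6 kcal/mol between the two. The median move among 58 steps of its class computed alike is -3.8 kcal/mol; between -4.0 kcal/mol and -3.6 kcal/mol fall eight of ten moves: this step lies at the upper edge of that span. The class's median added to the barrier at M06-2X/def2-TZVP estimates the barrier at ωB97M-V/def2-TZVP for a next step computed alike, 0.2 kcal/mol being the allowance: no fewer than eight of ten counted steps lay within the allowance. Before anything is added, this step's two barriers stand 3.6 kcal/mol apart; after the median is added the sum, 22.4 kcal/mol, stands 0.2 kcal/mol away, within the allowance. This step belongs to the 58 steps counted.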